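`N#C[C:9]([C:5]1=[C:6]([CH3:2])CCCC1)=[O:7]`

Notes to self on this step. Start with the drawing. C2 is a methyl carbon, and H2 is one of its hydrogens. C2 sits on the ring alkene carbon C6. The other end of that ring double bond is C5, which carries the acyl carbon C9. C9 bears the cyano group and the carbonyl oxygen O7, so O7 is the only oxygen in the molecule. The remaining four ring atoms are plain methylene carbons.

The reaction as drawn: `N#C[C:9]([C:5]1=[C:6]([CH3:2])CCCC1)=[O:7]>>N#C/[C:9](=[C:5]1\CCCC[C:6]1=[CH2:2])[OH:7]`.

H2-C2 breaks and H2-O7 forms. In the drawing, C2-C6 rises to a double bond and C5-C9 rises to a double bond, while C6-C5 drops to a single bond and C9-O7 drops to a single bond.

As drawn, from left to right, this step is a [1,5] sigmatropic shift of hydrogen from a methyl group, cis to the carbonyl group, to the oxygen of an enone or enal, giving a dienol.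

The forecaster reasoned that a hydroxyl on a carbon-carbon double bond should be less stable than a conjugated carbonyl. It concluded that the transition state should be late, with H2 already close to O7 and the carbon skeleton largely rearranged. The forecaster reasoned that the cyano group on C9 should make O7 a weaker base. The forecaster argued that this weak base should push the barrier up, and that the bent path of H2 and the partly broken pi bonds should do the same. The forecaster expected H2-C2 to loosen first, and it pictured H2-O7 trailing in a single concerted stage.

Now the path. The level is B3LYP-D3(BJ)/def2-SVP in the gas phase, the energies are given in electronic energy and a barrier is counted from the minimum at the reactant end of the path, unless something else is named. By bond order is meant the Wiberg bond order in the IAO basis, by charge the IAO charge.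

The atoms to watch are H2, C2 and O7. The point at 8% of the stretch of the path in which the bonds change has an electronic energy at B3LYP-D3(BJ)/def2-SVP in the gas phase of 11.8 kcal/mol above the minimum at the reactant end of the path, with 1.77 Å for H2-O7 (bond order 0.06), 1.10 Å for H2-C2 (0.86).

Where does the transition state lie? The transition state lies at 42% of the stretch of the path in which the bonds change. Now H2 again, between C2 and O7: the point at 42% of the stretch of the path in which the bonds change has an electronic energy at B3LYP-D3(BJ)/def2-SVP in the gas phase of 27.5 kcal/mol above the minimum at the reactant end of the path, with 1.25 Å for H2-O7 (bond order 0.41), 1.38 Å for H2-C2 (0.44).

How far have the bonds come at that saddle point? The blind forecast that the transition state would be late does not hold: judged by how far the bond changes have come at the transition state, 52% on average (under 40% early, over 60% late), the transition state is central; the per cent of the stretch says where it lies on the way, which is another measure.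

And do H2-C2 and H2-O7 change together or one after the other? H2-C2 and H2-O7 are about equally far along at the transition state. The blind forecast that H2-C2 would change before H2-O7 along the path stays open: the calculation does not settle it.

As for the profile, the forecast that the path would run in one stage holds: the path has a single stage.

Next, the height of the climb. A second level gives a barrier that comes to 31.0 kcal/mol above the minimum at the reactant end of the path, in electronic energy at ωB97M-V/def2-TZVP//B3LYP-D3(BJ)/def2-SVP in the gas phase. The geometry's own level gives a barrier that comes to 27.5 kcal/mol above the minimum at the reactant end of the path, in electronic energy at B3LYP-D3(BJ)/def2-SVP in the gas phase. The blind forecast of 38.0 kcal/mol for the barrier in electronic energy above the minimum at the reactant end of the path at B3LYP-D3(BJ)/def2-SVP in the gas phase came out 10.5 kcal/mol too high.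

From the point at 42% of the stretch of the path in which the bonds change, the energy has 19.0 kcal/mol yet to fall to the minimum at the product end of the path. The calculation gives an 8.5 kcal/mol reaction energy between the minima at the two ends of the path, in electronic energy at B3LYP-D3(BJ)/def2-SVP in the gas phase.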